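I start with what sits on the reacting atoms. The first molecule is `C/[N:8]=[N+:3](\C)[N-:9]C1CC1`. It is a chain of three nitrogens. N8 at one end carries a methyl group and is drawn doubly bonded to N3. N3 in the middle carries a second methyl group and the formal positive charge. N9 at the other end carries the cyclopropyl group and the formal negative charge. The second molecule is `FC[C:1]#[CH:4]`, a terminal alkyne. C1 carries the fluoromethyl group. C4 carries only a hydrogen.

Each end of the chain can reach each end of the alkyne. That gives me a fork with two paths. Path 1 is `C/[N:8]=[N+:3](\C)[N-:9]C1CC1.FC[C:1]#[CH:4]>>C[N:8]1[N:3](C)[N:9](C2CC2)[C:1](CF)=[CH:4]1`. N8-C4 forms and N9-C1 forms. Path 2 is `C/[N:8]=[N+:3](\C)[N-:9]C1CC1.FC[C:1]#[CH:4]>>C[N:8]1[N:3](C)[N:9](C2CC2)[CH:4]=[C:1]1CF`. N8-C1 forms and N9-C4 forms. I count two new bonds on each path. Each product holds a ring of five atoms. On both paths N8-N3 drops to a single bond, and C1-C4 drops from a triple to a double bond. In path 1 the ring places C1 beside N9. The cyclopropyl group and the fluoromethyl group then stand on neighbouring ring atoms. In path 2 the ring places C1 beside N8. The fluoromethyl group then stands next to the methyl-bearing N8, and the cyclopropyl-bearing N9 is bonded to C4.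

What do the structures alone suggest? I take a blind forecast first. The forecaster reasoned that the negatively charged N9 would be the more nucleophilic terminus. The forecaster thought that the fluoromethyl group would withdraw through C1, and that the larger orbital coefficient of the alkyne would sit on C4. The forecaster argued that the better orbital match would be N9 to C4 and N8 to C1. The forecaster reasoned that path 1 would force the cyclopropyl group and the fluoromethyl group together in the forming ring. The forecaster expected that path 2 would have the lower barrier. The forecaster reasoned that the fluoromethyl group would polarise the alkyne only mildly, and it expected that the gap between the two barriers should stay limited for that reason.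

Barriers are counted from the separated molecules; unless something else is named they are given in electronic energy, in the gas phase, at ωB97M-V/def2-TZVP//B3LYP-D3(BJ)/def2-SVP. The blind forecast that path 2 would have the lower barrier does not hold: the barrier in electronic energy above the separated molecules at ωB97M-V/def2-TZVP//B3LYP-D3(BJ)/def2-SVP in the gas phase on path 2, 14.0 kcal/mol, is higher than that on path 1, 12.4 kcal/mol. On the margin, the blind forecast of 2.0 kcal/mol for the gap by which path 2 would lie below the other, both barriers taken in electronic energy above the separated molecules at ωB97M-V/def2-TZVP//B3LYP-D3(BJ)/def2-SVP in the gas phase, came out 3.6 kcal/mol too large. In the calculation, the barrier in electronic energy above the separated molecules at ωB97M-V/def2-TZVP//B3LYP-D3(BJ)/def2-SVP in the gas phase of path 1 lies 1.6 kcal/mol below that of path 2, and path 1 is favoured over path 2, of the paths computed.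

Now I walk each path to its transition state. On each path the reacting atoms form a ring of five atoms there. The bond orders are of Wiberg's kind, in the IAO basis, at B3LYP-D3(BJ)/def2-SVP.

Path 1 first. In the optimised structure, N9-C1 at the transition state of path 1, 2.29 Å, is longer than N8-C4, 2.02 Å. How far have those two bonds come? N8-C4 has covered 36% of the way to its product bond order at the transition state of path 1, and N9-C1 has covered 28% of the way to its product bond order. I note both and move on.

Path 2 next, with the same two questions. Here the new bonds are N8-C1 and N9-C4. In its optimised structure, N8-C1 at the transition state of path 2, 2.18 Å, is longer than N9-C4, 2.09 Å. N8-C1 has covered 30% of the way to its product bond order at the transition state of path 2, and N9-C4 has covered 36% of the way to its product bond order.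

Where do these structures sit along their paths? The transition state is early in both paths.

The products remain. Each path ends in its own ring. What energy does each full reaction come to? The reaction energy in electronic energy between the separate, relaxed molecules of the two sides at ωB97M-V/def2-TZVP//B3LYP-D3(BJ)/def2-SVP in the gas phase on path 2, -58.9 kcal/mol, and that on path 1, -58.0 kcal/mol, are about the same.

One last pair of barriers remains. The barrier in electronic energy above the separated molecules at B3LYP-D3(BJ)/def2-SVP in the gas phase on path 1, 8.1 kcal/mol, is lower than that on path 2, 9.8 kcal/mol.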